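Anyone who makes molecules starts with what hangs on the reacting atoms. Here is the step as drawn: `Cl[C:2](=[CH2:4])[CH:3]=[O:6].CO[C:9](C)=[CH2:5]>>CO[C@@:9]1(C)[O:6][CH:3]=[C:2](Cl)[CH2:4][CH2:5]1`. In the first reactant, `[CH2:4]=[C:2](Cl)[CH:3]=[O:6]`, C2 carries the chlorine and is bonded to the methylene end C4 and to the aldehyde carbon C3, whose oxygen is O6. In the second reactant, `[CH2:5]=[C:9](C)OC`, C9 carries a methoxy group and a methyl group, and its neighbour C5 is a methylene end. As drawn, from left to right, this step is a hetero-Diels-Alder reaction of a heterodiene with an alkene. C4-C5 and O6-C9 are the two new bonds, and the product `CO[C@:9]1(C)[CH2:5][CH2:4][C:2](Cl)=[CH:3][O:6]1` is a six-membered ring that holds O6. C3-O6 drops to a single bond, C4-C2 drops to a single bond and C5-C9 drops to a single bond, while C2-C3 rises to a double bond. The methoxy and methyl groups stay on C9, and the chlorine stays on C2.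

From these groups the forecaster reasoned that the methoxy group would push electron density onto C5. It reasoned that the chlorine and the aldehyde would make C4 the acceptor end. The pair should be strongly polarized. The forecaster expected C4-C5 to change before O6-C9 because the oxygen would have to attack a carbon bearing two substituents. The forecaster pictured one transition state with no minimum behind it and a path in two stages. The transition state should lie early because the new carbon-carbon bond should form while the second bond is still unformed. The forecaster reasoned that the polarization would lower the barrier and that the two substituents on C9 would raise it.

Now the calculation. Unless something else is named, barriers are counted from the complex of the two partners and given in electronic energy, in the gas phase, at B3LYP-D3(BJ)/def2-SVP. The transition state computed for this step is the endo one. Endo and exo go by the alkene's methyl group here, and not by its ether group. By bond order is meant the Wiberg bond order in the IAO basis. Where does the transition state lie? The transition state comes at 22% of the stretch of the path in which the bonds change. Take C4-C5 and O6-C9 at this point: once 22% of the stretch of the path in which the bonds change lies behind, the electronic energy at B3LYP-D3(BJ)/def2-SVP in the gas phase has come to 11.3 kcal/mol above the complex of the two partners; C4-C5 measures 1.93 Å (bond order 0.54), O6-C9 measures 3.15 Å (0.06). The climb comes out as a 16.4 kcal/mol barrier above the complex of the two partners, in electronic energy at ωB97M-V/def2-TZVP//B3LYP-D3(BJ)/def2-SVP in the gas phase. The path's own barrier stands at an 11.3 kcal/mol barrier above the complex of the two partners, in electronic energy at B3LYP-D3(BJ)/def2-SVP in the gas phase. The blind forecast of 16.0 kcal/mol for the barrier in electronic energy above the complex of the two partners at B3LYP-D3(BJ)/def2-SVP in the gas phase proved 4.7 kcal/mol too high. Regarding the position of the transition state, the blind forecast that the transition state would be early holds: early or late is judged here by the bond orders: on average the two forming bonds have come 29% of their way at the transition state (early under 40%, late over 60%), which makes it early; the place on the way, in per cent of the stretch, is a second measure.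

Do the two new bonds change together or one after the other? The blind forecast that C4-C5 would change before O6-C9 along the path holds: along the path C4-C5 changes before O6-C9. Counted bond by bond, C4-C5 is half changed at 21% of the stretch of the path in which the bonds change, and O6-C9 is half changed at 80% of that stretch. On the shape of the path, the blind forecast that the path would run in two stages holds: the path runs in two stages through a single transition state, with no minimum between them. Now look again at C4-C5 and O6-C9: once 99% of the stretch of the path in which the bonds change lies behind, the electronic energy at B3LYP-D3(BJ)/def2-SVP in the gas phase has come to 16.3 kcal/mol below the complex of the two partners; C4-C5 measures 1.53 Å (bond order 0.99), O6-C9 measures 1.55 Å (0.80). The path goes on beyond the point at 99% of that stretch: the energy there is still 16.2 kcal/mol above the minimum at the product end of the path. The step comes with a reaction energy of -32.5 kcal/mol between the minima at the two ends of the path, in electronic energy at B3LYP-D3(BJ)/def2-SVP in the gas phase.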